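`C[C:9]1(C)[O:2][CH:6]=[C:8]1C#N>>C[C:9](C)=[C:8](C#N)[CH:6]=[O:2]`

`C[C:9]1(C)[O:2][CH:6]=[C:8]1F>>C[C:9](C)=[C:8](F)[CH:6]=[O:2]`

Read from left to right, both reactions drawn here are of one class: each is a four-electron ring opening of a 2H-oxete.

One group differs: the cyano member has a cyano group where the fluoro member has a fluorine atom, and the rest of the two drawings is identical. Each reactant is a four-membered ring of one oxygen and three carbons, with one ring double bond and two methyl groups on the saturated ring carbon. Going round the ring: O2, C6, C8, C9, back to O2. C6 carries a hydrogen, C9 the two methyl groups, C8 the changed group. In both reactions O2-C9 breaks and no new bond forms. C6-C8 drops to a single bond, while O2-C6 and C8-C9 each rise to a double bond. The changed group sits on C8, which is no end of the breaking bond; C8 is next to C9, an end of it. Each product is an open-chain unsaturated aldehyde: C6 is the aldehyde carbon, and C8 bears the changed group and is double-bonded to C9.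

Each structure is the one optimised at B3LYP-D3(BJ)/def2-SVP, whatever the level of its energy; electronic energy and the gas phase apply to every barrier here; at 1.0 kcal/mol or less a gap counts as too close to call; either member's barrier starts from the reactant at its lowest located minimum.

At B3LYP/def2-SVP, the cyano member has a barrier of 23.2 kcal/mol and the fluoro member one of 26.2 kcal/mol; the cyano member's is the lower by 3.0 kcal/mol.

The cyano member comes to a barrier of 22.4 kcal/mol at B3LYP-D3(BJ)/def2-SVP, the fluoro member to one of 25.7 kcal/mol; the gap is 3.3 kcal/mol, and the lower barrier is the cyano member's.

The change from B3LYP/def2-SVP to B3LYP-D3(BJ)/def2-SVP moves the cyano member's barrier by -0.8 kcal/mol and the fluoro member's by -0.5 kcal/mol: the gap (the fluoro member's barrier less the cyano member's) goes from +3.0 kcal/mol to +3.3 kcal/mol and so moves by 0.3 kcal/mol.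

With 368 pairs of 264 reactions of this class counted, by size, the median move is 0.5 kcal/mol for a barrier and 0.2 kcal/mol for a gap, and eight gaps of ten move by 0.4 kcal/mol or less; among the 294 pairs with a called gap at B3LYP/def2-SVP the order is the same at B3LYP-D3(BJ)/def2-SVP for 290, the other way round for none and too close to call for 4; this pair is one of those counted.

For a further pair of this class, the gap at B3LYP/def2-SVP stands for the gap at B3LYP-D3(BJ)/def2-SVP, give or take 0.4 kcal/mol in eight cases of ten; a barrier by itself moves by 0.5 kcal/mol in the median, at least twice as far as a gap (0.2 kcal/mol); these numbers leave aside how near either level comes to the truth.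

For this pair the gap's move is 0.3 kcal/mol: within the 0.4 kcal/mol that covers eight cases of ten; and the order stands: the lower barrier is the cyano member's at B3LYP/def2-SVP and at B3LYP-D3(BJ)/def2-SVP.

How often such an estimate holds was counted on some computed cases of the class; for further cases it may hold less often.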